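Methoxy member: `C=C/[CH:5]=[N+:1](/C)[O-:4].CO/[CH:7]=[CH:8]/C>>C=C[C@@H:5]1[N:1](C)[O:4][C@@H:7](OC)[C@@H:8]1C`

Methyl member: `C=C/[CH:5]=[N+:1](/C)[O-:4].C/[CH:8]=[CH:7]/C>>C=C[C@H:5]1[N:1](C)[O:4][C@H:7](C)[C@H:8]1C`

The pair shown is made of two reactions of a single class: each time, from left to right as drawn, a 1,3-dipolar cycloaddition of a nitrone to an alkene.

The single change between the two: the group on C7 is methoxy in the methoxy member and methyl in the methyl member. Left-hand side, for both members: two molecules. The nitrone has a double bond C5-N1, a vinyl group on C5, and a methyl group and O4 on N1, with a formal plus charge on N1 and a formal minus charge on O4. The alkene has a double bond C8-C7, with a methyl group on C8 and the changed group on C7. Right-hand side, for both members: one molecule without formal charges, built on a ring of five atoms, N1, O4, C7, C8 and C5. Two bonds are new there: C5-C8 and O4-C7. No bonded pair of atoms comes apart: C5-N1 drops to a single bond, and C8-C7 likewise drops to a single bond. The changed group sits directly on C7, an atom whose bonds change, on both sides. On the right-hand side of the methoxy member, C7 carries two oxygens, O4 and the methoxy oxygen; in the methyl member it carries O4 and the methyl carbon.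

Only the level changes; the reaction energies stay electronic and in the gas phase; the same structures, those optimised at B3LYP-D3(BJ)/def2-SVP, are used at both levels; reaction energies are ranked with their signs, the more negative being the lower, and not ranked at 1.0 kcal/mol or less apart; either member's reaction energy is a difference between the separate, relaxed molecules of the two sides: right-hand side less left-hand side.

Taken at B3LYP-D3(BJ)/def2-SVP, the reaction energy is -27.8 kcal/mol in the methoxy member's case and -24.1 kcal/mol in the methyl member's, so that the methoxy member lies 3.7 kcal/mol lower.

At B3LYP-D3(BJ)/def2-TZVP the methoxy member shows a reaction energy of -20.2 kcal/mol, the methyl member one of -17.7 kcal/mol; the difference comes to 2.5 kcal/mol, and the lower value belongs to the methoxy member.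

The methyl member's reaction energy less the methoxy member's equals the energy of an exchange on paper, in which the methyl member's reaction runs forwards and the methoxy member's backwards.

The shifts from B3LYP-D3(BJ)/def2-SVP to B3LYP-D3(BJ)/def2-TZVP are +7.6 kcal/mol (the methoxy member) and +6.4 kcal/mol (the methyl member); the difference was +3.7 kcal/mol and becomes +2.5 kcal/mol: a change of 1.2 kcal/mol.

From 654 reactions of this class 542 pairs were formed and counted: the median shift of a reaction energy is 7.4 kcal/mol in size, the median change of a difference 0.6 kcal/mol; eight in ten differences change by 1.2 kcal/mol or less; 389 pairs can be ranked at B3LYP-D3(BJ)/def2-SVP, and at B3LYP-D3(BJ)/def2-TZVP the ranking is unchanged in 358, reversed in none and lost, as too close, in 31; this pair was itself counted for the class.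

If a pair is a new one of this class, the difference at B3LYP-D3(BJ)/def2-TZVP can be put equal to the one at B3LYP-D3(BJ)/def2-SVP, a rule that is off by 1.2 kcal/mol or less eight times out of ten; of the 389 ranked pairs the ranking survives in 358; for a single reaction energy the median shift is 7.4 kcal/mol: at least twice a difference's 0.6 kcal/mol; whether either level is right in itself, these counts do not say.

This pair's own difference changes by 1.2 kcal/mol between the two settings, within the rule's 1.2 kcal/mol; and the methoxy member keeps the lower reaction energy from B3LYP-D3(BJ)/def2-SVP to B3LYP-D3(BJ)/def2-TZVP.

How often such an estimate holds was counted on some computed cases of the class; for further cases it may hold less often.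

The reaction energies are better taken from ωB97M-V/def2-TZVP, which on the same geometries gives -34.5 kcal/mol for the methoxy member and -31.1 kcal/mol for the methyl member.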